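`CC(C)(C)C1([S@@H+:7][SiH2-:2])CC1`

A: Both reactions share their reacting core: a three-membered carbon ring, one ring carbon bearing a sulfur, S7, and on S7 a hydrogen, H7, and a silicon, Si2, with two hydrogens of its own. S7 carries a formal plus charge, Si2 a formal minus charge. For the tert-butyl member the step is drawn as `CC(C)(C)C1([S@@H+:7][SiH2-:2])CC1>>CC(C)(C)C1([S:7][SiH3:2])CC1`.

B: So H7 moves from sulfur to silicon?

A: Yes. Si2-H7 forms, S7-H7 breaks, and both formal charges are gone in the product, `CC(C)(C)C1(S[SiH3])CC1`.

B: What differs between the two reactions?

A: One group on that ring carbon. The reactant `CC(C)(C)C1([SH+:7][SiH2-:2])CC1` has tert-butyl there, the reactant `CC(C)C1([SH+:7][SiH2-:2])CC1` has isopropyl: a methyl group swapped for a hydrogen. As drawn, the ring carbon gains and loses no bond in the step, and it is bonded to S7. The changed group therefore sits one atom beyond the neighbour of a reacting atom.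

B: Then two questions are open. What happens to the barrier with a change at that distance? And what happens to the moving hydrogen at the transition state?

A: The barrier comes before anything else. Unless something else is named, an energy here is an electronic energy at ωB97M-V/def2-TZVP on geometries from B3LYP-D3(BJ)/def2-SVP in the gas phase and a barrier is counted from the reactant at its lowest located minimum. Setting the two groups side by side, from the tert-butyl member to the isopropyl member the barrier in electronic energy above the reactant at its lowest located minimum at ωB97M-V/def2-TZVP//B3LYP-D3(BJ)/def2-SVP in the gas phase goes down by 1.4 kcal/mol, from 21.8 kcal/mol to 20.4 kcal/mol.

B: Now each transition state. The group stands on the carbon bonded to S7. The next bond to ask about is S7-H7. How far has it come, set against Si2-H7, in each member?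

A: By bond order is meant the Wiberg bond order in the IAO basis, at B3LYP-D3(BJ)/def2-SVP. At the transition state of the tert-butyl member, Si2-H7 and S7-H7 are about equally far along, and Si2-H7 and S7-H7 are about equally far along at the transition state of the isopropyl member. Along the path, the transition state is central in both members.

B: And the two distances around H7, and how evenly the bonds change?

A: The two members are about the same in the Si2-H7 distance, the S7-H7 distance, the mean share of their change in bond order that the two forming and breaking bonds have made and the synchronicity, all at the transition state.

B: Where does each step end?

A: In the calculation, the reaction energy in electronic energy between the reactant and the product, each at its lowest located minimum at ωB97M-V/def2-TZVP//B3LYP-D3(BJ)/def2-SVP in the gas phase for the isopropyl member, -44.8 kcal/mol, is lower than that for the tert-butyl member, -43.4 kcal/mol.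

B: And the barriers with the energies taken from the method that made the geometries?

A: The computed result there is that the barrier in electronic energy above the reactant at its lowest located minimum at B3LYP-D3(BJ)/def2-SVP in the gas phase for the isopropyl member, 15.8 kcal/mol, is lower than that for the tert-butyl member, 17.5 kcal/mol.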